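`N#CC[C:1]#[N+:8][S-:4].CC[CH:5]=[C:2](C)C`

Start with the two drawings side by side. The alkene `CC[CH:5]=[C:2](C)C` is the same in both reactions: C2 carries two methyl groups, and C5 carries an ethyl group and a hydrogen. The other partner is a short chain of three atoms. C1 is joined to N8 by a triple bond as drawn, and N8 carries S4, with a formal plus on N8 and a formal minus on S4. That chain is `N#CC[C:1]#[N+:8][S-:4]` in the cyanomethyl member and `C[C:1]#[N+:8][S-:4]` in the methyl member. Two bonds form, C1-C2 and S4-C5, while C2-C5 drops to a single bond and C1-N8 to a double bond. The products, `CC[C@H]1SN=C(CC#N)C1(C)C` and `CC[C@@H]1SN=C(C)C1(C)C`, each contain a five-membered ring.

The one change sits directly on C1, an atom that gains a bond. One member has a plain methyl group there. In the other, a cyano group hangs on a methylene attached to C1.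

The forecaster reasoned that the filled orbital of the alkene would pair with the empty orbital of the chain. It reasoned that the cyano group would pull that empty orbital down even across the methylene. The forecaster expected the cyanomethyl member to have the lower barrier, and it judged that the methylene would limit the gap.

What follows is electronic energy at ωB97M-V/def2-TZVP on geometries from B3LYP-D3(BJ)/def2-SVP in the gas phase wherever nothing else is named, with each barrier counted from the separated molecules. On the direction of the effect, the blind forecast that the cyanomethyl member would have the lower barrier holds: the barrier in electronic energy above the separated molecules at ωB97M-V/def2-TZVP//B3LYP-D3(BJ)/def2-SVP in the gas phase for the cyanomethyl member, 8.9 kcal/mol, is lower than that for the methyl member, 13.0 kcal/mol. The blind forecast of 1.5 kcal/mol for the gap by which the cyanomethyl member would lie below the other, both barriers taken in electronic energy above the separated molecules at ωB97M-V/def2-TZVP//B3LYP-D3(BJ)/def2-SVP in the gas phase, came out 2.6 kcal/mol too small. Stepping from one member to the other, the barrier in electronic energy above the separated molecules at ωB97M-V/def2-TZVP//B3LYP-D3(BJ)/def2-SVP in the gas phase of the methyl member lies 4.1 kcal/mol above that of the cyanomethyl member. For comparison, the barrier in electronic energy above the separated molecules at B3LYP-D3(BJ)/def2-SVP in the gas phase for the methyl member, 7.9 kcal/mol, is higher than that for the cyanomethyl member, 3.8 kcal/mol.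

Now the transition states. Bond orders are Wiberg bond orders in the IAO basis and charges are IAO charges, at B3LYP-D3(BJ)/def2-SVP. The varied group stands on C1. The bond to ask about next is C1-C2, and the other new bond comes with it in the same look at the structures. The optimised structure of the cyanomethyl member has lengths of 2.28 Å for C1-C2 and 2.86 Å for S4-C5 at the transition state of the cyanomethyl member, and that of the methyl member has lengths of 2.26 Å for C1-C2 and 2.77 Å for S4-C5 at the transition state of the methyl member. The two members are about the same in the C1-C2 distance, the charge on C2 and the charge on C5, all at the transition state.

Then the sulfur end of the chain. S4-C5 at the transition state of the methyl member, 2.77 Å, is shorter than that bond at the transition state of the cyanomethyl member, 2.86 Å. On the sulfur itself, the charge on S4 at the transition state of the methyl member, -0.02 e, is more negative than that at the transition state of the cyanomethyl member, 0.01 e. Along the path, the transition state is early in both members. At the end of the step, the reaction energy in electronic energy between the separate, relaxed molecules of the two sides at ωB97M-V/def2-TZVP//B3LYP-D3(BJ)/def2-SVP in the gas phase for the methyl member, -49.9 kcal/mol, is higher than that for the cyanomethyl member, -58.9 kcal/mol.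

How does the S4-C5 distance at the transition state go with the barrier in this pair?

In this pair the lower barrier in electronic energy above the separated molecules at ωB97M-V/def2-TZVP//B3LYP-D3(BJ)/def2-SVP in the gas phase goes with the longer S4-C5 distance at the transition state.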